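Let us read which groups sit next to the reacting atoms in `N#Cc1cccc([N:5]=[N+:1]=[N-:9])c1.FC(F)C[C:6]#[CH:8]>>N#Cc1cccc(-[n:5]2[n:1][n:9][c:6](CC(F)F)[cH:8]2)c1`. N5 and N9 are the two ends of the azide, with N1 between them. N5 carries the benzene ring with its cyano group, and N9 carries nothing at all. On the alkyne, C8 bears a hydrogen, and C6 bears a methylene that leads on to the difluoromethyl end. We can see that two bonds must form, N5-C8 and N9-C6. The product is a five-membered ring with the aryl group on one nitrogen and the side chain on one carbon.

As drawn, from left to right, this step is a 1,3-dipolar cycloaddition of an azide to an alkyne.

The forecaster reasoned that the cyano group and the difluoroethyl group would leave both partners somewhat electron poor. It thought that neither a strongly matched nor a strongly mismatched pairing would result. The forecaster argued that both partners would have to distort toward a bent geometry at the transition state. The forecaster assumed that the cyano group would lower the barrier slightly. For the end of the path one would expect a strongly negative reaction energy. The forecaster reasoned that two pi bonds would be traded for two sigma bonds and that a triazole ring would be gained.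

We fix our terms: here the level is ωB97M-V/def2-TZVP//B3LYP-D3(BJ)/def2-SVP in the gas phase, energies are told in electronic energy and a barrier is measured from the separated molecules, save where something else is named. Now we ask how high the climb is. The calculation gives a 20.0 kcal/mol barrier above the separated molecules, in electronic energy at ωB97M-V/def2-TZVP//B3LYP-D3(BJ)/def2-SVP in the gas phase. The blind forecast of 23.0 kcal/mol for the barrier in electronic energy above the separated molecules at ωB97M-V/def2-TZVP//B3LYP-D3(BJ)/def2-SVP in the gas phase lies 3.0 kcal/mol over the calculated value.

Next we keep the geometries and change the level. The barrier in electronic energy above the separated molecules in the gas phase, always with the saddle point and the minima on both sides as optimised at B3LYP-D3(BJ)/def2-SVP, comes to 13.8 kcal/mol at B3LYP-D3(BJ)/def2-SVP, 12.5 kcal/mol at B3LYP-D3(BJ)/6-31G(d), 18.2 kcal/mol at ωB97X-D/def2-SVP and 20.0 kcal/mol at ωB97M-V/def2-TZVP. Taken one at a time against the starting level, from B3LYP-D3(BJ)/def2-SVP to B3LYP-D3(BJ)/6-31G(d)//B3LYP-D3(BJ)/def2-SVP the barrier, counted from the separated molecules, falls by 1.3 kcal/mol; both barriers are in electronic energy in the gas phase. From B3LYP-D3(BJ)/def2-SVP to ωB97X-D/def2-SVP//B3LYP-D3(BJ)/def2-SVP the barrier, counted from the separated molecules, rises by 4.4 kcal/mol; both barriers are in electronic energy in the gas phase.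

Where does the step lead? The path ends with a reaction energy of -68.8 kcal/mol between the minima at the two ends of the path, in electronic energy at ωB97M-V/def2-TZVP//B3LYP-D3(BJ)/def2-SVP in the gas phase. The board also takes a reaction energy of -67.3 kcal/mol between the minima at the two ends of the path, in electronic energy at B3LYP-D3(BJ)/def2-SVP in the gas phase. Next comes a reaction energy of -72.7 kcal/mol between the separate, relaxed molecules of the two sides, in electronic energy at ωB97M-V/def2-TZVP//B3LYP-D3(BJ)/def2-SVP in the gas phase. The blind forecast of -64.0 kcal/mol for the reaction energy in electronic energy between the separate, relaxed molecules of the two sides at ωB97M-V/def2-TZVP//B3LYP-D3(BJ)/def2-SVP in the gas phase lies 8.7 kcal/mol over the calculated value.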